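The forecaster could see the structures of both sides, the bonds that change, the level and the medium. It could see no number of the calculation: no energy, no length, no bond order, no charge. The drawing in front of it joins the two sides like this: `CC(=O)N(C)c1ccccc1-[c:7]1[n:5][n:8][n:1](C)[n:4]1>>CC(=O)N(C)c1ccccc1[C:7]#[N+:4][N-:1]C.[N:5]#[N:8]`.

What stands on the left? A ring of five atoms, C7 and the four nitrogens N5, N8, N1 and N4. C7 bears an aryl ring, and that aryl ring carries an amide group on the neighbouring position. N1 bears a methyl group. On the right, N5 and N8 have left as dinitrogen. C7, N4 and N1 remain as a chain, drawn with a triple bond between C7 and N4, a formal positive charge on N4 and a formal negative charge on N1. Two bonds break: C7-N5 and N1-N8.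

The step drawn here, read from left to right, is a loss of dinitrogen from a 2,5-disubstituted tetrazole to a nitrile imine.

How high should the barrier be? The forecaster reasoned that the stabilisation of the ring would have to go before the strong dinitrogen bond paid anything back. The aryl group on C7 was thought to delocalise the developing charge. That help should take a little off the barrier. The forecaster judged that the methyl group on N1 would offer no conjugative help. The forecaster drew its figure for the barrier from these considerations.

What should the transition state look like? The forecaster reasoned that the step would be uphill. It also reasoned that both ring bonds would have to stretch before dinitrogen was recognisably formed. The forecaster concluded that the transition state would be late.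

Which of the two ring bonds should be the more stretched? The forecaster mistook C7-N5 for the weaker bond, though the nitrogen-nitrogen bond is the weaker of the two, and thought that aryl conjugation would assist the breaking of C7-N5. It expected that bond to be the more advanced one. It expected N1-N8 to lag slightly.

Now the height of the climb. The level is B3LYP-D3(BJ)/def2-TZVP//B3LYP-D3(BJ)/def2-SVP in the gas phase and the energies are given in electronic energy, unless something else is named; a barrier is counted from the reactant at its lowest located minimum. Starting from the tetrazole, the calculation arrives at a 39.0 kcal/mol barrier in electronic energy above the reactant at its lowest located minimum at B3LYP-D3(BJ)/def2-TZVP//B3LYP-D3(BJ)/def2-SVP in the gas phase. The blind forecast of 42.0 kcal/mol for the barrier in electronic energy above the reactant at its lowest located minimum at B3LYP-D3(BJ)/def2-TZVP//B3LYP-D3(BJ)/def2-SVP in the gas phase was 3.0 kcal/mol too high. The step as a whole carries a 17.3 kcal/mol reaction energy in electronic energy between the separate, relaxed molecules of the two sides at B3LYP-D3(BJ)/def2-TZVP//B3LYP-D3(BJ)/def2-SVP in the gas phase.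

Next, the carbon-nitrogen bond of the ring. The optimised path begins with C7-N5 at 1.36 Å at the reactant end of the path and the saddle point shows C7-N5 at 1.79 Å at the transition state. The forecast of 2.15 Å for C7-N5 was 0.36 Å too long.

The nitrogen-nitrogen bond comes next. The path begins with N1-N8 at 1.33 Å at the reactant end of the path and the saddle point shows N1-N8 at 2.22 Å at the transition state. The forecast of 1.95 Å for N1-N8 was 0.27 Å too short.

Where does the charge go on the way to the saddle point? Bond orders are Wiberg bond orders in the IAO basis and charges are IAO charges, at B3LYP-D3(BJ)/def2-SVP. For the nitrogen that bears the methyl group, the calculation sets N1 with a charge of 0.15 e at the reactant end of the path beside N1 with a charge of -0.17 e at the transition state. For the ring nitrogen bonded to the carbon, the computed values are N5 with a charge of -0.22 e at the reactant end of the path and N5 with a charge of -0.05 e at the transition state.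

How does the path run? The path runs in one stage, and along the path N1-N8 changes before C7-N5. The saddle point has a synchronicity of 0.88 at the transition state.

How far have the bonds come at the saddle point? The two ring bonds that break carry a C7-N5 bond order of 0.53 at the transition state and an N1-N8 bond order of 0.30. The bonds drawn triple on the right carry a C7-N4 bond order of 1.78 and an N8-N5 bond order of 2.53. C7-N5 has covered 61% of the way to its product bond order, and N1-N8 has covered 77% of the way to its product bond order. The blind forecast that C7-N5 would be the more advanced bond, with N1-N8 lagging, does not hold. On average the two breaking bonds stand at 69% of their change in bond order. The blind forecast that the transition state would be late holds: this is a late transition state.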